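Bonds to make and bonds to lose order, by label, in `Cl[C:8]#[N+:1][O-:2].CO/[CH:5]=[CH:7]/[N+](=O)[O-]>>CO[C@H:5]1[C:8](Cl)=[N:1][O:2][C@@H:7]1[N+](=O)[O-]`: C8-C5 and O2-C7 form, C8-N1 drops to a double bond, and C5-C7 drops to a single bond. Nothing in the drawing breaks outright: the carbon-nitrogen triple bond and the carbon-carbon double bond each leave a bond between the same two atoms. O2-N1 is drawn as a single bond on both sides.

Now the two molecules. On the left, C8 carries chlorine and is triple-bonded to N1, and N1 is bonded to O2. The drawing puts a formal plus on N1 and a formal minus on O2, so this is a nitrile oxide, and the two ends of its three-atom unit are C8 and O2. The other molecule is an alkene: C5 carries a methoxy group and one hydrogen, C7 carries a nitro group and one hydrogen, and the two groups stand trans across C5-C7 as drawn.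

Next, map ends to ends. C8 goes to C5, the methoxy-bearing carbon, and O2 goes to C7, the nitro-bearing carbon. Joining both ends of the three-atom unit to the two alkene carbons closes a ring. Counting round the product: C5, C8, N1, O2, C7 and back to C5, so the ring has five atoms. In that ring C8 keeps its chlorine and is double-bonded to N1, O2 is single-bonded to N1 and to C7, and C5 and C7 are both stereocentres, each with a hydrogen and its old group. The formal charges on N1 and O2 are gone in the product; the ones left belong to the nitro group. Both new bonds belong to this same step.

No structure was relaxed in a solvent: each number there rests on single points at the gas-phase geometries and is set against the gas phase; energies are electronic, at B3LYP-D3(BJ)/def2-SVP, the barrier counted from the complex of the two partners; 0.5 kcal/mol or less counts as about the same. At the saddle point C8, C5, C7, O2 and N1 form a ring of five atoms. The calculation finds a barrier of 17.6 kcal/mol in the gas phase for this step. Acetonitrile lowers the barrier by 1.3 kcal/mol in the conductor-like model and lowers it by 2.5 kcal/mol in SMD. The methoxy group on C5 and the nitro group on C7 come through the step intact. Toluene lowers the barrier by 0.6 kcal/mol in the conductor-like model and lowers it by 1.2 kcal/mol in SMD. Of the two solvents in the conductor-like model, acetonitrile gives the lower barrier, by 0.7 kcal/mol. Chlorine stays on C8 from reactant to product. The charges are IAO charges. The labelled atoms are C8, N1 and O2 of the nitrile oxide and C5 and C7 of the alkene as drawn: C8-C5 and O2-C7 form at them, C8-N1 drops to a double bond and C5-C7 drops to a single bond. Signs aside, the labelled atoms bear 0.35 e less charge at the transition state than at the reactant end of the path. Of every 100 steps computed alike whose labelled atoms bear over 0.10 e less charge, signs aside, at the transition state, acetonitrile in the conductor-like model lowers the barrier in 31, leaves it about the same in 35 and raises it in 34: this step is one of the 31 with the lower barrier; in SMD acetonitrile lowers this step's barrier.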